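`CC(=O)[N-:4]/[N+:1](C)=[N:7]/C(F)(F)F.C[CH:6]=[CH2:3]`

Which links among N4, N1, N7, C3 and C6 have to be made, and which broken, in `CC(=O)[N-:4]/[N+:1](C)=[N:7]/C(F)(F)F.C[CH:6]=[CH2:3]>>CC(=O)[N:4]1[N:1](C)[N:7](C(F)(F)F)[CH2:3][C@@H:6]1C`? As drawn, from left to right, this step is a 1,3-dipolar cycloaddition of an azimine to an alkene.

What are the two molecules? The azimine `CC(=O)[N-:4]/[N+:1](C)=[N:7]/C(F)(F)F` is an open chain of three nitrogen atoms, N4, N1 and N7, with N1 in the middle. The alkene `C[CH:6]=[CH2:3]` is propene, and its double bond C3-C6 stands at the end of the carbon chain.

What stands on the reacting atoms? N4 carries the formal negative charge and an acetyl group, joined to it through the carbonyl carbon. N1 carries the formal positive charge and a methyl group. N7 carries a trifluoromethyl group. N1 and N7 are joined by a double bond, N4 and N1 by a single bond. On the alkene, C3 is a methylene end with two hydrogens, and C6 bears one hydrogen and one methyl group.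

Which bonds change? Two bonds form, N7-C3 and N4-C6. The double bond N7-N1 drops to a single bond, and the double bond C3-C6 drops to a single bond. N4-N1 is drawn as a single bond on both sides of the reaction. No bond breaks outright, and every atom of the two molecules ends up in one product.

Which nitrogen goes to which carbon? N7, with its trifluoromethyl group, bonds to the methylene carbon C3. N4, with its acetyl group, bonds to C6, the carbon with the methyl group. In the product, the methyl group on C6 therefore stands one bond from N4, and the trifluoromethyl group on N7 stands one bond from C3.

What does the product look like? `CC(=O)[N:4]1[C@@H:6](C)[CH2:3][N:7](C(F)(F)F)[N:1]1C` holds a ring of five atoms, in the order N4, N1, N7, C3, C6, with three nitrogen atoms in a row. Each nitrogen keeps its group, and the formal charges on N4 and N1 are gone. C6 is drawn with a defined configuration.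

What lies between the two ends? At the saddle point the reacting atoms form a ring of five atoms, and the shape is endo. How far have N7-C3 and N4-C6 come at that point, and where does this step stand among its like?

Energies are electronic, at B3LYP-D3(BJ)/def2-SVP in the gas phase, counted from the complex of the two partners; how far a bond has come means the share made of its change in Wiberg bond order between the path's two ends. 11.3 kcal/mol up to the saddle point, -36.2 kcal/mol from end to end of the path. At the saddle point N7-C3 measures 2.11 Å (bond order 0.39) and N4-C6 measures 2.18 Å (bond order 0.34). On the mean the two forming bonds have come 37% of their way at the saddle point; the 202 steps of its class computed alike show a median of 39%, eight of ten between 34% and 42%: this step lies inside that span. Halved at the median of their reaction energies, -29.3 kcal/mol, these steps show a median of 37% at the saddle points of the more downhill half and of 39% in the other half: in this class the bonds have come less far at the saddle points of the more downhill steps; this step is of the more downhill half. Its class beside two others computed alike, in the order of their median reaction energies; each gives that median and the median of how far the bonds have come at the saddle points: an oxidation of a sulfide or thiophene at sulfur by a peracid, 78 steps: -41.9 kcal/mol, 26%; this step's class, 202 steps: -29.3 kcal/mol, 39%; a [2+2] cycloreversion of a cyclobutanone to a ketene and an alkene, 35 steps: +22.7 kcal/mol, 52%. Eight of ten or more of the steps of this step's class keep within 5 points of its median; allow for as much on a next step of the class; less far the more downhill that next step is. At the more reliable ωB97M-V/def2-TZVP the median reaction energy for the oxidation of a sulfide or thiophene at sulfur by a peracid would be about -52 kcal/mol in place of -41.9 kcal/mol.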